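`CO[C:8]([C:1](C)=[CH2:6])=[CH2:9].[CH2:2]=[O:7]>>CO[C:8]1=[C:1](C)[CH2:6][O:7][CH2:2][CH2:9]1`

`C[C:1](=[CH2:6])[C:8](Cl)=[CH2:9].[CH2:2]=[O:7]>>C[C:1]1=[C:8](Cl)[CH2:9][CH2:2][O:7][CH2:6]1`

Taken from left to right as drawn, the one reaction is a hetero-Diels-Alder reaction of a diene with a heterodienophile and so is the other.

The methoxy member and the chloro member share one partner on the left-hand side, formaldehyde with its C2-O7 double bond, and in both the other partner is a diene with the chain C6, C1, C8, C9 and a methyl group on C1. On the right-hand side each member has one product, a six-membered ring of C1, C6, O7, C2, C9 and C8. The right-hand side has two bonds that the left-hand side lacks: C9-C2 forms and C6-O7 forms. C9-C8, C1-C6 and C2-O7 each drop to a single bond, and C8-C1 rises to a double bond. The one group that is changed is the one on C8: a methoxy group, joined through its oxygen, in the methoxy member, and a chlorine atom in the chloro member. It stands on C8 on both sides, directly on an atom whose bonds change, and next to C9, where the new bond to C2 closes.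

The same structures, those optimised in the gas phase, are used in both media; the four reaction energies are electronic energies, computed at B3LYP-D3(BJ)/def2-SVP; for both members the reaction energy is taken between the separate, relaxed molecules of the two sides, right-hand side less left-hand side; reaction energies are ranked with their signs, the more negative being the lower, and not ranked at 1.0 kcal/mol or less apart. The methoxy member's reaction energy in the gas phase amounts to -29.4 kcal/mol, the chloro member's to -34.9 kcal/mol: the chloro member is lower in reaction energy by 5.5 kcal/mol. In a conductor-like polarizable continuum model of toluene the methoxy member shows a reaction energy of -28.4 kcal/mol, the chloro member one of -33.8 kcal/mol, so that the chloro member lies 5.4 kcal/mol lower. On paper, the chloro member's reaction forwards and the methoxy member's backwards add up to an exchange, whose energy is the chloro member's reaction energy less the methoxy member's. From the gas phase to the conductor-like model of toluene, +1.0 kcal/mol is the shift of the methoxy member's reaction energy and +1.1 kcal/mol that of the chloro member's: the difference goes from -5.5 kcal/mol to -5.4 kcal/mol, a change of 0.1 kcal/mol. From 470 reactions of this class 479 pairs were formed and counted: signs aside, the median is 1.1 kcal/mol for a reaction energy's shift and 0.3 kcal/mol for a difference's change, and 0.7 kcal/mol bounds the change in eight pairs out of ten; for the 337 pairs that can be ranked in the gas phase, the ranking in the conductor-like model of toluene is the same in 324, reversed in none and too close to call in 13; that count includes this pair. For a pair of the class that was not counted, carry the difference in the gas phase over unchanged; eight times out of ten the difference in the conductor-like model of toluene lies within 0.7 kcal/mol of that; the ranking is kept in 324 of 337 ranked pairs; the 0.3 kcal/mol of a difference compares with 1.1 kcal/mol for a reaction energy on its own: at least double; whether the continuum model is right in itself, these counts do not say. This pair's own difference changes by 0.1 kcal/mol between the two settings, within the rule's 0.7 kcal/mol; in the gas phase as in the conductor-like model of toluene, the lower reaction energy belongs to the chloro member.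

How often such an estimate holds was counted on some computed cases of the class; for further cases it may hold less often.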